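`FC(F)[C:6]#[N+:8][N-:7][CH:3]=[CH2:1]`

Start with the bonds that have to be made and broken, C6-C1 above all, and read them off the step as drawn: `FC(F)[C:6]#[N+:8][N-:7][CH:3]=[CH2:1]>>FC(F)[C:6]1=[N:8][N:7]=[CH:3][CH2:1]1`. The step drawn here, read from left to right, is a 1,5-electrocyclisation of an N-vinyl nitrile imine. Look at the left side, `[CH2:1]=[CH:3][N-:7][N+:8]#[C:6]C(F)F`. You have an open chain: C1 and C3 form the vinyl end, joined by a double bond, N7 carries the formal minus charge, N8 carries the formal plus charge, and C6-N8 is drawn as a triple bond. What stands on the right? `FC(F)[C:6]1=[N:8][N:7]=[CH:3][CH2:1]1` is a five-membered ring made of C6, N8, N7, C3 and C1, and the two formal charges are gone. Which bond is new? C6-C1 forms, and it closes that ring. Which bond is gone? None, as drawn. C3-C1 drops to a single bond, N7-C3 rises to a double bond, and C6-N8 is drawn double in the product. What sits at the reacting atoms? C6 carries a difluoromethyl group, C1 is a methylene end with two hydrogens, and C3 bears one hydrogen. The class is one in which one molecule becomes another; the two reaction energies told here are taken between the reactant and the product, each at its lowest located minimum, as the product side's energy less the reactant side's; a single level serves throughout, B3LYP-D3(BJ)/def2-SVP in the gas phase, for geometries and harmonic frequencies too; each species counts as an ideal gas at 1 atm, 298.15 K. The electronic reaction energy of this step, -41.8 kcal/mol, becomes -38.8 kcal/mol in free energy: the correction amounts to +3.0 kcal/mol. This correction is made of +0.5 kcal/mol in zero-point energy and thermal enthalpy and +2.5 kcal/mol in the entropy term. Over 14,077 computed steps of every class in which one molecule becomes another (up to 26 non-hydrogen atoms), the median correction is 0.0 kcal/mol, four in five from -1.7 kcal/mol to +2.8 kcal/mol; without a class to go by, the estimate is the electronic reaction energy itself, give or take 2.8 kcal/mol. In this one class 133 steps are counted: median correction +3.5 kcal/mol, four fifths of them between +2.4 kcal/mol and +4.0 kcal/mol; the step told here stands inside that range. The class's rule gives a further step's reaction energy in free energy as its electronic reaction energy plus 3.5 kcal/mol, give or take 1.1 kcal/mol, that range's farthest reach from its median; a margin here is on the correction alone, not on the reaction energy's own accuracy. Worked on this step, the rule by the count of molecules keeps -41.8 kcal/mol; computed: -38.8 kcal/mol; 3.0 kcal/mol apart, outside the count's margin of 2.8 kcal/mol. The class's rule yields -41.8 kcal/mol plus 3.5 kcal/mol, that is -38.3 kcal/mol, and leaves 0.5 kcal/mol to the computed -38.8 kcal/mol: inside the class's margin of 1.1 kcal/mol; on this step the class's rule is the closer of the two. On the same geometries the more reliable ωB97M-V/def2-TZVP gives this step an electronic reaction energy of -53.9 kcal/mol.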